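Start with the drawing of the reactant, `Cl[C:3][CH2:2]C1OCCO1`. C3 is the carbene carbon: it holds a chlorine, is joined to C2 and carries no hydrogen. C2 holds two hydrogens, one of them named H2, and it is also joined to a ring. That ring has five atoms, two of them oxygen.

The change as drawn is `Cl[C:3][CH2:2]C1OCCO1>>Cl/[CH:3]=[CH:2]\C1OCCO1`. The step drawn here, read from left to right, is a 1,2-shift of hydrogen in a singlet carbene. Reading the two sides against each other, C3 holds one hydrogen in the product, and C2 keeps one hydrogen and the ring. So H2-C3 forms, H2-C2 breaks, and C2-C3 rises to a double bond. The bond to chlorine and the ring's bonds to oxygen are drawn alike on both sides.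

That leaves some plain questions about this hydrogen's move. How long are the two bonds to H2 at the top of the path? How far has each bond come there? Does charge shift between the two carbons? How high is the climb, what does a solvent do to it, and where does the step end?

Begin with the distances. The reactant has an H2-C2 distance of 1.11 Å at the reactant end of the path, and the product has an H2-C3 distance of 1.09 Å at the product end of the path. The saddle point itself has lengths of 1.33 Å for H2-C3 and 1.30 Å for H2-C2 at the transition state.

For how far each bond has come, charges are IAO charges and bond orders are Wiberg bond orders in the IAO basis, at B3LYP-D3(BJ)/def2-SVP. The optimised structure has H2-C3 with a bond order of 0.44 at the transition state, H2-C2 with a bond order of 0.47 and C2-C3 with a bond order of 1.47. Measured against the whole path, H2-C3 has made 44% of its change in bond order, and H2-C2 has made 47% of its change in bond order. The calculation also assigns this structure a synchronicity of 0.97 at the transition state. The transition state is central, and the path has a single stage.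

What about the charges on the three atoms involved? The reactant has C2 with a charge of -0.28 e at the reactant end of the path, C3 with a charge of -0.15 e and H2 with a charge of 0.19 e. The transition state has C2 with a charge of -0.14 e at the transition state, C3 with a charge of -0.26 e and H2 with a charge of 0.25 e.

Now for the climb itself. On the energy side, the setting, unless another is named: electronic energy, ωB97M-V/def2-TZVP//B3LYP-D3(BJ)/def2-SVP, the gas phase, with a barrier measured from the minimum at the reactant end of the path. One set of structures, the saddle point and the minima on both sides as optimised at B3LYP-D3(BJ)/def2-SVP, gives a barrier in electronic energy above the minimum at the reactant end of the path in the gas phase of 12.1 kcal/mol at B3LYP-D3(BJ)/def2-SVP, 13.5 kcal/mol at B3LYP-D3(BJ)/6-31G(d), 12.5 kcal/mol at M06-2X/6-31G(d), 10.3 kcal/mol at PBE0-D3(BJ)/def2-SVP and 12.0 kcal/mol at ωB97M-V/def2-TZVP.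

Anyone planning a reaction picks a solvent next, so what does the medium do to this climb? Going from the gas phase to the SMD (solvation model based on density) continuum model of acetonitrile at B3LYP-D3(BJ)/def2-SVP, in electronic energy, lowers the barrier, counted from the reactant at its lowest located minimum, by 2.7 kcal/mol. Going from the gas phase to the SMD (solvation model based on density) continuum model of toluene at B3LYP-D3(BJ)/def2-SVP, in electronic energy, lowers the barrier, counted from the reactant at its lowest located minimum, by 1.4 kcal/mol.

Where does the step end? The step closes with a -57.2 kcal/mol reaction energy at ωB97M-V/def2-TZVP//B3LYP-D3(BJ)/def2-SVP in the gas phase, in electronic energy, between the minima at the two ends of the path.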